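Notes to self on one cycloaddition, starting from what is drawn. The diene `Cl[C:7]([CH:9]=[CH2:4])=[CH2:6]` carries a chlorine on C7, an inner carbon of the four-carbon chain; its two ends, C4 and C6, are plain methylene groups, and C9 bears only hydrogen. The alkene `C/[CH:3]=[CH:1]/C#N` has a methyl group on C3 and a cyano group on C1, placed trans across the double bond. The whole step is `Cl[C:7]([CH:9]=[CH2:4])=[CH2:6].C/[CH:3]=[CH:1]/C#N>>C[C@H:3]1[CH2:4][CH:9]=[C:7](Cl)[CH2:6][C@@H:1]1C#N`.

Reading the bonds off the drawing: C4-C3 forms and C6-C1 forms, two new bonds that tie the diene ends to the two alkene carbons. C4-C9 drops to a single bond, C7-C6 drops to a single bond, and C3-C1 drops to a single bond. C9-C7 rises to a double bond, so the chlorine ends up on an alkene carbon of the product `C[C@H:3]1[CH2:4][CH:9]=[C:7](Cl)[CH2:6][C@@H:1]1C#N`. The cyano-bearing carbon C1 is joined to C6, the methylene end next to the chlorine-bearing C7, while the methyl-bearing C3 is joined to C4. The product is a cyclohexene with methyl and cyano groups on neighbouring ring carbons. At the saddle point the reacting atoms form a ring of six atoms, and the approach is endo.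

The saddle point and the minima on both sides were optimised at B3LYP-D3(BJ)/def2-SVP; every other level named below is a single point on those geometries. What is open: how high is the barrier, and by how much does the number differ when the level is changed? What does the dispersion term contribute? One convention for everything below: unless something else is named, an energy here is an electronic energy at B3LYP-D3(BJ)/def2-SVP in the gas phase, and a barrier is counted from the separated molecules.

Shifts come in ahead of the absolute values. For the dispersion correction, at B3LYP-D3(BJ)/def2-SVP, in electronic energy, the D3(BJ) dispersion term lowers the barrier, counted from the separated molecules, by 10.0 kcal/mol. Keeping that method and changing the basis set, going from B3LYP-D3(BJ)/def2-SVP to B3LYP-D3(BJ)/def2-TZVP//B3LYP-D3(BJ)/def2-SVP, in electronic energy in the gas phase, raises the barrier, counted from the separated molecules, by 3.2 kcal/mol. Changing the method and keeping the basis set of the geometry, going from B3LYP-D3(BJ)/def2-SVP to ωB97X-D/def2-SVP//B3LYP-D3(BJ)/def2-SVP, in electronic energy in the gas phase, raises the barrier, counted from the separated molecules, by 4.1 kcal/mol.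

Now the barriers themselves, worth having side by side for whenever I quote one of them: on the geometries optimised at B3LYP-D3(BJ)/def2-SVP, the saddle point's and those of the minima on both sides, the barrier in electronic energy above the separated molecules in the gas phase comes to 17.0 kcal/mol at B3LYP-D3(BJ)/def2-SVP, 27.1 kcal/mol at B3LYP/def2-SVP, 20.3 kcal/mol at B3LYP-D3(BJ)/def2-TZVP and 21.1 kcal/mol at ωB97X-D/def2-SVP.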